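`c1c[nH]c(-c2nc([CH:4]=[O:1])c[nH]2)n1.[MnH:8]<-1<-2(<-[C-]#[O+])(<-[C-]#[O+])<-[NH:7](CC[P:2]1(C(C)C)C(C)C)CC[P:5]2(C(C)C)C(C)C`

What stays the same on both sides of this step? The pair of joined imidazole rings stays, both carbon monoxide groups stay on Mn8, and P2, P5 and N7 all stay bound to the metal, with H7 still on N7. Here is the step: `c1c[nH]c(-c2nc([CH:4]=[O:1])c[nH]2)n1.[MnH:8]<-1<-2(<-[C-]#[O+])(<-[C-]#[O+])<-[NH:7](CC[P:2]1(C(C)C)C(C)C)CC[P:5]2(C(C)C)C(C)C>>[Mn+:8]<-1<-2(<-[P:5](CC[NH:7]2CC[P:2]1(C(C)C)C(C)C)(C(C)C)C(C)C)(<-[C-]#[O+])<-[C-]#[O+].c1c[nH]c(-c2nc([CH2:4][O-:1])c[nH]2)n1`. What happens here is the shift of a hydride from a pincer complex of manganese to a carbonyl group, as far as the ion pair. What sits on the metal? At the start Mn8 carries two carbon monoxide ligands and an amine pincer with two diisopropylphosphino arms. Both energies and geometries are those of OrbMol v2, which is a neural network potential. Which atoms move? By the drawing, C4-H8 forms, and Mn8-H8 breaks. Now look at the two ends of the drawing. C4 begins as the carbon of an aldehyde group on one imidazole ring and finishes with H8 and a charged O1 on it, while Mn8 finishes with a positive charge.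

Now for what the drawing leaves open. Are the two drawn molecules apart at the start? The two molecules lie together as one complex at the start. Which spin state does the complex carry? All three points were treated as singlets. Does H8 leave the metal entirely? The drawing leaves it out, but at the end H8 is still held by Mn8 as well. Where does O1 finish? The step ends at an ion pair, in which O1 is held by H7 on N7.

What can you say about the shape? No bond lengths are given for the start and the end, as too few were checked. The middle point is the one to read. How far has H8 travelled between its two partners? C4-H8 comes to 1.62 Å in the transition structure, and Mn8-H8 measures 1.68 Å in the transition structure. What about the oxygen? O1-C4 stands at 1.25 Å in the transition state, and at the saddle point O1···H7 comes to 1.92 Å. N7-H7 measures 1.03 Å in the transition state. And the pincer around the metal? Mn8-N7 is 2.14 Å in the transition state, and at the saddle point Mn8-P5 measures 2.27 Å. At the transition state Mn8-P2 comes to 2.26 Å.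

Now turn to the energies. OrbMol v2 aims to copy ωB97M-V/def2-TZVPD; a small network taught at that level on like steps corrected its electronic energies. What do those energies leave out? Zero-point energy is not part of the electronic energies, while a hydrogen moves in this step. Gas-phase electronic energy is meant, measured from the starting form. How high is the way up? The step climbs a barrier of 4.9 kcal/mol. The barrier is counted from a single arrangement and conformer of the partners, and a lower one is not ruled out. Where does the step land? The second minimum sits 2.2 kcal/mol above the first. The product form then faces a return barrier of 2.7 kcal/mol. How firmly can you trust that figure? In one direction, forward or back, the barrier lies near the method's error.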